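Study notes, one step, left side first: `CO[C:6](=[CH2:5])[CH2:9][O:2][C:7](SC)=[S:3]`. A methoxy group sits on C6, the middle carbon of the allyl unit C5, C6, C9. C5 is a methylene end, doubly bonded to C6. C9 is a methylene carrying O2, and O2 links on to C7. C7 is a thiocarbonyl carbon: it bears the doubly bonded sulfur S3 and a methylthio group, so it holds three heteroatoms. Right side: `CO[C:6]([CH2:5][S:3][C:7](SC)=[O:2])=[CH2:9]`. Now C7 is a carbonyl carbon with two sulfurs on it, S3 and the methylthio sulfur. C5 is a saturated methylene between C6 and S3, and C9 is the methylene end of the alkene. As drawn, from left to right, this step is a [3,3] rearrangement of an O-allylic thiono compound to the S-allylic thiolo compound, drawn as one step. New on the product side is S3-C5, the one bond that forms. Gone is O2-C9, the one bond that breaks. Both double bonds of the reactant change place as drawn. C7-O2 rises to a double bond and S3-C7 drops to a single bond. In the allyl unit, C9-C6 rises to a double bond and C6-C5 drops to a single bond. A reaction energy is the difference between the reactant and the product, each at its lowest located minimum; the comparison is of electronic energies in the gas phase; only the level of the energy changes: the geometries are those of B3LYP-D3(BJ)/def2-SVP. This step's reaction energy reads -14.8 kcal/mol at M06-2X/def2-TZVP and -16.1 kcal/mol at ωB97M-V/def2-TZVP: a shift of -1.3 kcal/mol. Over 344 counted steps of this class, shifts run from -1.8 kcal/mol to -1.1 kcal/mol in eight cases of ten, with a median of -1.4 kcal/mol; this step is among those counted and lies inside that span. For a further step in this class, its reaction energy at M06-2X/def2-TZVP less 1.4 kcal/mol stands for the one at ωB97M-V/def2-TZVP; the margin is 0.4 kcal/mol, as far as that span reaches from the median; such a margin covers the move from one level to the other and says nothing of the error left at the second. For this step the rule yields -14.8 kcal/mol less 1.4 kcal/mol, that is -16.2 kcal/mol; at ωB97M-V/def2-TZVP the calculation gives -16.1 kcal/mol; the difference, 0.1 kcal/mol, is inside the margin.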